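`C[N+:1]([B-:5](F)(F)[CH2:3][C:9](C(F)F)=[CH2:4])=[CH2:7]`

Start with what sits on the atoms that react. N1 carries a methyl group and a formal plus charge; it is bonded to B5 and tied by a double bond to the methylene carbon C7. B5 carries two fluorines and a formal minus charge, and it holds the carbon chain through the methylene carbon C3. C3 is bonded to C9, which carries a difluoromethyl group and a double bond to the methylene end C4. So boron and the imine carbon are neighbours through N1, and C4, at the other end of the chain, is the atom that ends up on C7.

As drawn, the step runs `C[N+:1]([B-:5](F)(F)[CH2:3][C:9](C(F)F)=[CH2:4])=[CH2:7]>>C[N:1]([B:5](F)F)[CH2:7][CH2:4][C:9](C(F)F)=[CH2:3]`.

As drawn, from left to right, this step is a transfer of the allyl group from boron to the imine carbon within the adduct of an allylborane with an imine, over a ring of six, giving an aminoborane.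

Reading across the arrow, C4-C7 forms and C3-B5 breaks. C9-C3 rises to a double bond, C4-C9 drops to a single bond and N1-C7 drops to a single bond. Walk the atoms from C3 through B5, N1, C7, C4 and C9 and back to C3: these are the six atoms of the ring in which the bonds form and break. The two fluorines stay on B5, the methyl group stays on N1 and the difluoromethyl group stays on C9, so none of these groups moves. The formal charges on N1 and B5 are gone on the right-hand side, and B5 has three neighbours there, the two fluorines and N1.

The drawing leaves open how high the climb is and where its top comes. From here on, what follows is electronic energy at B3LYP-D3(BJ)/def2-SVP in the gas phase, with each barrier counted from the minimum at the reactant end of the path, wherever nothing else is named. For the bonds, the charges are IAO charges and the bond orders are of Wiberg's kind, in the IAO basis. Along the path the bonds change in one stage.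

Where on the way does the transition state lie? The transition state comes at 42% of the stretch of the path in which the bonds change.

How far have the bond changes come at the transition state? Judged by how far the bond changes have come at the transition state, 37% on average (under 40% early, over 60% late), the transition state is early; the per cent of the stretch says where it lies on the way, which is another measure.

How high is the climb to it? The calculation finds a 6.1 kcal/mol barrier in electronic energy above the minimum at the reactant end of the path at B3LYP-D3(BJ)/def2-SVP in the gas phase. Beside it stands a 9.5 kcal/mol barrier in electronic energy above the minimum at the reactant end of the path at ωB97M-V/def2-TZVP//B3LYP-D3(BJ)/def2-SVP in the gas phase.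

Stop at a point on the path and read the gap between C4 and C7 and the gap between C3 and B5. 49% into the stretch of the path in which the bonds change, the electronic energy at B3LYP-D3(BJ)/def2-SVP in the gas phase stands at 5.2 kcal/mol above the minimum at the reactant end of the path; C4-C7 is 1.97 Å long (bond order 0.57), C3-B5 is 1.87 Å long (0.51).

Stay with C4-C7 and C3-B5 for the next point, with C9 between C3 and C4 in the drawing. 97% into that stretch the energy stands at -16.4 kcal/mol; C4-C7 is 1.56 Å long (bond order 0.96), C3-B5 is 2.51 Å long (0.08).

At 97% of that stretch the path is not yet at its end: the energy there lies 6.6 kcal/mol above the minimum at the product end of the path. The calculation gives the step a -23.0 kcal/mol reaction energy in electronic energy between the minima at the two ends of the path at B3LYP-D3(BJ)/def2-SVP in the gas phase.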